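At the reactant end stand two separate molecules, `C/[N+:2]([O-:4])=[CH:7]/C1CC1` and `NC(=O)[CH:5]=[CH2:1]`. In one of them N2 bears a formal positive charge, a methyl group and the negatively charged O4, and it is drawn with a double bond to C7, the carbon that carries the cyclopropyl ring. In the other molecule C1 is the free methylene end of a double bond and C5, its neighbour, carries the amide group.

The product is `C[N:2]1[O:4][C@H:5](C(N)=O)[CH2:1][C@H:7]1C1CC1`. Reading the two sides against each other gives the bonds that have to change. C7-C1 forms and O4-C5 forms, which closes a ring of five atoms holding N2 and O4 side by side. C7-N2 drops to a single bond, and C1-C5 drops to a single bond as well. The formal charges on N2 and O4 are gone in the product. The reacting atoms at the saddle point form a ring of five atoms, and the arrangement studied is endo, with the amide carbonyl group s-cis to the C1-C5 double bond.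

Three questions are open. Where do the atoms stand at the two ends of the stretch in which the bonds change? Where on that stretch does the transition state lie, and how high is it? How do the two new bonds compare there?

Two conventions are needed for all of this. On the energies, what follows is electronic energy at B3LYP-D3(BJ)/def2-SVP in the gas phase wherever nothing else is named, with each barrier counted from the complex of the two partners. On the bonds, bond orders are Wiberg bond orders in the IAO basis.

The place to look at the start is the pair of gaps that must close, from C7 to C1 and from O4 to C5. The calculation finds that at 2% of the stretch of the path in which the bonds change the electronic energy at B3LYP-D3(BJ)/def2-SVP in the gas phase is 4.0 kcal/mol above the complex of the two partners, with C7-C1 at 2.66 Å (bond order 0.07), O4-C5 at 2.57 Å (0.06).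

Does an intermediate interrupt the way from here to the ring? In the computed profile the path has a single stage.

Where is the top? Along the path the transition state lies at 47% of the stretch of the path in which the bonds change, and judged by how far the bond changes have come, the transition state is central.

How high is that top? The optimised saddle point stands for a barrier in electronic energy above the complex of the two partners at B3LYP-D3(BJ)/def2-SVP in the gas phase that comes to 13.9 kcal/mol. A single-point energy on the same geometries yields a barrier in electronic energy above the complex of the two partners at ωB97M-V/def2-TZVP//B3LYP-D3(BJ)/def2-SVP in the gas phase that comes to 17.3 kcal/mol.

Which of the two new bonds has come further at the top? By the bond orders, at the transition state, O4-C5 is less advanced than C7-C1. The same question can be put to the whole stretch: C7-C1 reaches half of its change at 48% of the stretch of the path in which the bonds change, and O4-C5 reaches half of its change at 63% of that stretch.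

What remains is the product end, where the two contacts are to be read as ring bonds. There, at 99% of the stretch of the path in which the bonds change the electronic energy at B3LYP-D3(BJ)/def2-SVP in the gas phase is 11.6 kcal/mol below the complex of the two partners, with C7-C1 at 1.57 Å (bond order 0.95), O4-C5 at 1.57 Å (0.85).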